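Student: How high is the barrier for this step, and what does its transition state look like: `[N-:7]=[N+:2]=[O:1].COC(=O)CC[C:8]#[CH:9]>>COC(=O)CC[c:8]1[n:7][n:2][o:1][cH:9]1`?

Tutor: On seeing these structures, the forecaster thought the linear dipole a poor one. It reasoned that this dipole would be very stable and would have a large gap between its own frontier orbitals. The forecaster expected that it would also have to bend on the way to the transition state, at a cost in energy. The forecaster judged the alkyne to be unactivated, with the ester group two saturated carbons away from C8. It inferred that the ester group could act only as a weak inductive influence. The forecaster concluded that these points would push the barrier up.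

The forecaster reasoned next about the two new contacts. It argued that N7 should be the more nucleophilic end because it carried the negative charge, but this premise is probably mistaken: in nitrous oxide the nucleophilic end is usually taken to be the oxygen. The forecaster expected N7-C8 to be the shorter contact at the transition state. It expected O1-C9 to stay longer, since the oxygen end would, on that premise, be less willing to bond and C9 would be the smaller carbon terminus. The forecaster assumed that the product ring would be a weak one and that the step would be only moderately exothermic. It concluded that the transition state would be central.

Now let us read what is drawn, atom by atom. On the left, O1 is bonded to N2 and N2 is bonded to N7, a chain of three atoms. Beside it stands a terminal alkyne: C9 carries the hydrogen, and C8 carries two methylene groups that lead to the methyl ester. On the right, two bonds have formed, O1-C9 and N7-C8. The five-membered ring of the product holds C8, N7, N2, O1 and C9, and the ester chain stays on C8.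

The step drawn here, read from left to right, is a 1,3-dipolar cycloaddition of nitrous oxide to an alkyne.

Partner A is `[N-:7]=[N+:2]=[O:1]`, which bears O1, N2 and N7, and partner B is `[CH:9]#[C:8]CCC(=O)OC`, which bears C8 and C9.

Here the level is ωB97M-V/def2-TZVP//B3LYP-D3(BJ)/def2-SVP in the gas phase, energies are told in electronic energy and a barrier is measured from the separated molecules, save where something else is named.

Let us begin with the frontier orbitals. On the nitrogen-oxygen chain, the calculation places the HOMO of partner A at -9.4 eV at B3LYP-D3(BJ)/def2-SVP and the LUMO of partner A at -0.5 eV at B3LYP-D3(BJ)/def2-SVP. Opposite them stand the HOMO of partner B at -7.3 eV at B3LYP-D3(BJ)/def2-SVP and the LUMO of partner B at 0.1 eV at B3LYP-D3(BJ)/def2-SVP. Pairing the orbitals across the two molecules, the gap from the HOMO of partner A to the LUMO of partner B at B3LYP-D3(BJ)/def2-SVP, 9.5 eV, is larger than the gap from the HOMO of partner B to the LUMO of partner A at B3LYP-D3(BJ)/def2-SVP, 6.8 eV.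

Next comes the climb to the saddle point, which can be split into the cost of deforming each molecule and the contact between the deformed pair. In that split, the 30.5 kcal/mol of electronic energy to distort partner A, the 9.6 kcal/mol of electronic energy to distort partner B and the electronic interaction energy of -16.9 kcal/mol between them add up to the barrier of 23.2 kcal/mol in electronic energy above the separated molecules at B3LYP-D3(BJ)/def2-SVP in the gas phase.

For the height of the climb, the calculation gives a barrier of 28.7 kcal/mol at ωB97M-V/def2-TZVP//B3LYP-D3(BJ)/def2-SVP in the gas phase, in electronic energy, above the separated molecules.

The blind forecast of 31.0 kcal/mol for the barrier in electronic energy above the separated molecules at ωB97M-V/def2-TZVP//B3LYP-D3(BJ)/def2-SVP in the gas phase lies 2.3 kcal/mol over the calculated value.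

Across the whole step, the two sides are separated by a reaction energy of -46.6 kcal/mol at ωB97M-V/def2-TZVP//B3LYP-D3(BJ)/def2-SVP in the gas phase, in electronic energy, between the separate, relaxed molecules of the two sides.

Now we can look at the geometry of the saddle point, one new bond at a time. The optimised structure has O1-C9 measuring 2.12 Å at the transition state, which can be set beside O1-C9 measuring 1.33 Å at the product end of the path.

The blind forecast of 2.35 Å for O1-C9 at the transition state is 0.23 Å longer than the calculated value.

At the nitrogen end, the same structure has N7-C8 measuring 2.05 Å, which can be set beside N7-C8 measuring 1.38 Å at the product end of the path.

The blind forecast of 2.15 Å for N7-C8 at the transition state is 0.10 Å longer than the calculated value and counts as a hit.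

Lengths are one measure of a bond, and bond orders are another. Charges are IAO charges and bond orders are Wiberg bond orders in the IAO basis, at B3LYP-D3(BJ)/def2-SVP. The two new contacts carry a bond order of 0.29 for O1-C9 at the transition state and a bond order of 0.36 for N7-C8. The three bonds within the partners show a bond order of 1.43 for O1-N2, a bond order of 2.12 for N2-N7 and a bond order of 2.48 for C9-C8.

Now for how far each new bond has come. O1-C9 stands at 24% of its change in bond order, and N7-C8 stands at 29% of its change in bond order. At the transition state, N7-C8 and O1-C9 are about equally far along, and the pair shows a synchronicity of 0.91 at the transition state. The path has a single stage. On average the two forming bonds stand at 27% of their change in bond order at the transition state.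

The blind forecast that the transition state would be central does not hold: the saddle point is early.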